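`C#[C:4][C:7](C)([CH:2]=[O:6])[NH:3]C`

The forecaster thought first of a shift: the alkynyl carbon C4 would move from C7 to C2, and H3 would pass from N3 to O6 in the same event. Let me set that against the drawing. The reactant is `C#CC(C)(C=O)NC`. With labels it is `C#[C:4][C:7](C)([CH:2]=[O:6])[NH:3]C`. C7 carries the alkynyl group, a methyl group, the aldehyde carbon C2 and the amine nitrogen N3. The product is `C#[C:4][CH:2]([OH:6])/[C:7](C)=[N:3]/C`. I read off the changes one by one. C7-C4 breaks. C2-C4 forms. N3-H3 breaks. O6-H3 forms. C7-N3 rises to a double bond. C2-O6 drops to a single bond.

Now the forecaster's reasoning. The forecaster judged the alkynyl carbon a good migrating group, and it reasoned that its pi system could bridge two centres at once. The forecaster reasoned that a neutral proton shift with no catalyst would be costly. It reasoned that the carbon migration would have to go without a preformed ion, so the barrier was expected to lie above anything catalytic. The forecaster thought product and reactant would be close in stability, so the saddle point should stand midway. C4 was expected to hang about equally between C7 and C2. The proton was expected to be roughly shared between N3 and O6.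

I turn to the calculation, geometry first. The saddle point shows lengths of 1.82 Å for C2-C4 and 2.00 Å for O6-H3 and 2.02 Å for C7-C4 and 1.03 Å for N3-H3 at the transition state. I want the end points for scale. The calculation gives C7-C4 at 1.48 Å at the reactant end of the path and N3-H3 at 1.02 Å. It gives C2-C4 at 1.48 Å at the product end of the path and O6-H3 at 0.98 Å.

How far has each bond gone? A convention comes in here: the bond orders are of Wiberg's kind, in the IAO basis and the charges are IAO charges, at B3LYP-D3(BJ)/def2-SVP. For the carbon pair, C7-C4 has made 68% of its change in bond order at the transition state, and C2-C4 has made 50% of its change in bond order. For the proton pair, N3-H3 has made 10% of its change in bond order, and O6-H3 has made 7% of its change in bond order. As for the sequence, along the path O6-H3 lags behind C2-C4, and along the path N3-H3 and O6-H3 change together. On average the four forming and breaking bonds stand at 34% of their change in bond order at the transition state. The path has a single stage.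

Where does the charge sit? The calculation gives -0.36 e on O6 at the reactant end of the path and -0.39 e on N3. At the saddle point it gives -0.56 e on O6 at the transition state and -0.23 e on N3.

Now the energies. For these, the level is M06-2X/def2-TZVP//B3LYP-D3(BJ)/def2-SVP in the gas phase and the energies are given in electronic energy, unless something else is named; a barrier is counted from the minimum at the reactant end of the path. The calculation gives a 39.1 kcal/mol barrier in electronic energy above the minimum at the reactant end of the path at M06-2X/def2-TZVP//B3LYP-D3(BJ)/def2-SVP in the gas phase. Across the step it gives a reaction energy of -0.4 kcal/mol in electronic energy between the minima at the two ends of the path at M06-2X/def2-TZVP//B3LYP-D3(BJ)/def2-SVP in the gas phase.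

I go through the items in turn. On the barrier: the blind forecast of 36.0 kcal/mol for the barrier in electronic energy above the minimum at the reactant end of the path at M06-2X/def2-TZVP//B3LYP-D3(BJ)/def2-SVP in the gas phase came out 3.1 kcal/mol too low. On the place of the saddle point: the blind forecast that the transition state would be central does not hold: the saddle point is early. On the new carbon-carbon bond: the blind forecast of 2.05 Å for C2-C4 at the transition state came out 0.23 Å too long. On the bond from oxygen to hydrogen: the forecast of 1.28 Å for O6-H3 came out 0.72 Å too short.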